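`CC(C)/[CH:2]=[S+:7]/[O-:1].CC[C:6](C)=[CH2:9]`

C2-C9 and O1-C6 have to be made in `CC(C)/[CH:2]=[S+:7]/[O-:1].CC[C:6](C)=[CH2:9]>>CC[C@@:6]1(C)[O:1][S:7][C@@H:2](C(C)C)[CH2:9]1`, but which bonds give way, and what sits on each reacting atom?

The step drawn here, read from left to right, is a 1,3-dipolar cycloaddition of a sulfine (a thiocarbonyl oxide) to an alkene. This sulfine has two forms, and this step starts from the one with the larger group on carbon across from the oxygen; its barrier and reaction energy count from that form alone.

Start with the sulfine, `CC(C)/[CH:2]=[S+:7]/[O-:1]`, a chain of three atoms: C2, S7 and O1. C2 carries one hydrogen and an isopropyl group and is double-bonded to S7. S7 bears the formal positive charge, and O1, bonded to S7 alone, bears the formal negative charge. The alkene is `[CH2:9]=[C:6](C)CC`. Its double bond joins C9, a methylene end with two hydrogens, to C6, which carries a methyl group and an ethyl group. C2-C9 forms between the sulfine carbon and the methylene end, and O1-C6 forms between the oxygen and the substituted alkene carbon. C2-S7 drops to a single bond, and so does C9-C6. The product, `CC[C@:6]1(C)[CH2:9][C@H:2](C(C)C)[S:7][O:1]1`, is new in its five-membered ring of O1, S7, C2, C9 and C6, and it carries no formal charges. C6 now bears O1 beside its methyl and ethyl groups, and S7 has just two single bonds, to O1 and C2.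

Measured from the separated molecules, the two barriers share one level, B3LYP-D3(BJ)/def2-SVP in the gas phase, which also gave geometries and harmonic frequencies; in this class two molecules meet at the saddle point. A barrier with zero-point energy is the electronic barrier plus the change in the energy that vibrations retain at absolute zero. This step has an electronic barrier of 6.4 kcal/mol; with zero-point energy it stands at 7.6 kcal/mol: a correction of +1.2 kcal/mol. The class is counted over 491 steps: their median correction is +1.5 kcal/mol, and four in five of them fall between +1.3 kcal/mol and +1.8 kcal/mol; the step told here lies under that range. To estimate a further step of this class, add 1.5 kcal/mol to its electronic barrier and expect to be within 0.3 kcal/mol, as for at least four in five counted steps. Checked on this step itself: 7.9 kcal/mol from the rule, 7.6 kcal/mol from the calculation, a distance of 0.3 kcal/mol, inside the margin; the margin is the greater distance from the median to an end of the range, so a step past the end nearer the median may still fall inside it. Oxidised sulfur needs a larger basis than def2-SVP. B3LYP-D3(BJ)/def2-SVP puts this step's electronic barrier too low: on the same geometries ωB97M-V/def2-TZVP gives 17.0 kcal/mol.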